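Look at the bonds, all of you; this case starts there. Here is the step: `C[C:4]1=[C:8](C)[C@@H:7](C(F)(F)F)[C:6]1=O>>C[C:4](/[C:8](C)=[CH:7]\C(F)(F)F)=[C:6]=O`. Which bond has to break? C6-C7, the bond from the carbonyl carbon to the ring carbon that carries the trifluoromethyl group. Which bond has to form? None. Three bonds change their order as drawn: C6-C4 rises to a double bond, C8-C7 rises to a double bond, and C4-C8 drops to a single bond. Can you see the ring on the left? It has four atoms, C4, C8, C7 and C6, and on the right no ring is left. C4 and C8 each carry a methyl group on both sides of the arrow, and C6 keeps its oxygen.

The step drawn here, read from left to right, is an electrocyclic ring opening of a cyclobutenone to a vinylketene.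

Where was the saddle point found? It and the minima on both sides were optimised at B3LYP-D3(BJ)/def2-SVP. Every other level you meet today is a single point on those structures. What does the barrier come to at each level? How far does that number differ from one level to another? And what of the reaction energy? One convention for all that comes: energies are given in electronic energy at B3LYP-D3(BJ)/def2-SVP in the gas phase, unless something else is named, and a barrier is counted from the reactant at its lowest located minimum.

We take the shifts now and the barriers themselves afterwards. Begin with the pair of levels that shares its functional and differs in the basis set. Here, in electronic energy in the gas phase, the change from B3LYP-D3(BJ)/def2-SVP to B3LYP-D3(BJ)/def2-TZVP//B3LYP-D3(BJ)/def2-SVP lowers the barrier, counted from the reactant at its lowest located minimum, by 2.1 kcal/mol. Now make a line in your notes for each further level, and start each time from the geometry's own level. On the second line, in electronic energy in the gas phase, the change from B3LYP-D3(BJ)/def2-SVP to M06-2X/def2-TZVP//B3LYP-D3(BJ)/def2-SVP raises the barrier, counted from the reactant at its lowest located minimum, by 1.8 kcal/mol. On the third line, in electronic energy in the gas phase, the change from B3LYP-D3(BJ)/def2-SVP to PBE0-D3(BJ)/def2-TZVP//B3LYP-D3(BJ)/def2-SVP raises the barrier, counted from the reactant at its lowest located minimum, by 1.5 kcal/mol. On the fourth, in electronic energy in the gas phase, the change from B3LYP-D3(BJ)/def2-SVP to ωB97M-V/def2-TZVP//B3LYP-D3(BJ)/def2-SVP raises the barrier, counted from the reactant at its lowest located minimum, by 2.3 kcal/mol. And on the fifth, in electronic energy in the gas phase, the change from B3LYP-D3(BJ)/def2-SVP to ωB97X-D/def2-TZVP//B3LYP-D3(BJ)/def2-SVP raises the barrier, counted from the reactant at its lowest located minimum, by 3.8 kcal/mol.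

Have you got five lines? Good. What are the barriers themselves, starting from the geometry's own level and keeping the same order? With the saddle point and the minima on both sides kept as optimised at B3LYP-D3(BJ)/def2-SVP, the barrier in electronic energy above the reactant at its lowest located minimum in the gas phase comes to 28.6 kcal/mol at B3LYP-D3(BJ)/def2-SVP, 26.4 kcal/mol at B3LYP-D3(BJ)/def2-TZVP, 30.4 kcal/mol at M06-2X/def2-TZVP, 30.1 kcal/mol at PBE0-D3(BJ)/def2-TZVP, 30.8 kcal/mol at ωB97M-V/def2-TZVP and 32.4 kcal/mol at ωB97X-D/def2-TZVP.

Now the other side of the arrow. What separates the vinylketene from the cyclobutenone at each of these levels? You begin with a 6.3 kcal/mol reaction energy in electronic energy between the separate, relaxed molecules of the two sides at B3LYP-D3(BJ)/def2-SVP in the gas phase. Next comes a 3.8 kcal/mol reaction energy in electronic energy between the separate, relaxed molecules of the two sides at B3LYP-D3(BJ)/def2-TZVP//B3LYP-D3(BJ)/def2-SVP in the gas phase. Then you write down a 5.6 kcal/mol reaction energy in electronic energy between the separate, relaxed molecules of the two sides at M06-2X/def2-TZVP//B3LYP-D3(BJ)/def2-SVP in the gas phase. After that stands a 9.5 kcal/mol reaction energy in electronic energy between the separate, relaxed molecules of the two sides at PBE0-D3(BJ)/def2-TZVP//B3LYP-D3(BJ)/def2-SVP in the gas phase. The fifth entry is an 8.4 kcal/mol reaction energy in electronic energy between the separate, relaxed molecules of the two sides at ωB97M-V/def2-TZVP//B3LYP-D3(BJ)/def2-SVP in the gas phase. And the sixth is a 9.6 kcal/mol reaction energy in electronic energy between the separate, relaxed molecules of the two sides at ωB97X-D/def2-TZVP//B3LYP-D3(BJ)/def2-SVP in the gas phase.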